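`C1CC1[C:6]([CH:5]=[CH2:2])=[O:7].C1[CH:4]=[CH:1]1`

The bonds to be made are C2-C4 and O7-C1, read off this drawing: `C1CC1[C:6]([CH:5]=[CH2:2])=[O:7].C1[CH:4]=[CH:1]1>>C1CC1[C:6]1=[CH:5][CH2:2][C@H:4]2C[C@H:1]2[O:7]1`. As drawn, from left to right, this step is a hetero-Diels-Alder reaction of a heterodiene with an alkene. The heterodiene is cyclopropyl vinyl ketone, and its chain of four atoms runs O7, C6, C5, C2. O7 is the carbonyl oxygen, double-bonded to C6, which also carries the cyclopropyl group. C5 and C2 are the two carbons of the vinyl group, with C2 as its methylene end. The alkene is cyclopropene: C4 and C1 are its two doubly bonded carbons, each with one hydrogen, and a methylene group links them to complete the three-membered ring. In the same step, C2-C5, C6-O7 and C4-C1 each drop to a single bond, and C5-C6 rises to a double bond. What is new in the product is a six-membered ring of O7, C6, C5, C2, C4 and C1, which shares C4-C1 with the three-membered ring. In that ring C1 now bears the oxygen, C4 bears the methylene carbon C2, and the double bond lies between C5 and C6, with the cyclopropyl group on C6. The two barriers are taken from the separated molecules; one level serves throughout, B3LYP-D3(BJ)/def2-SVP, for geometries and harmonic frequencies too; free energies are for ideal gases at 1 atm each, 298.15 K; in this class two molecules meet at the saddle point. To reach a free energy of activation the electronic barrier is corrected for zero-point energy, for thermal enthalpy and, through minus the temperature times its change, for entropy. A correction of +14.2 kcal/mol leads from this step's barrier of 5.6 kcal/mol in electronic energy to 19.8 kcal/mol in free energy. +13.7 kcal/mol is the entropy term by itself: where two molecules moved and turned freely, one unit does so at the saddle point, and the rest has become vibration. 153 steps counted for the class: a median correction of +14.6 kcal/mol, four in five between +13.8 kcal/mol and +15.5 kcal/mol; this step's correction lies inside that range. A margin of 0.9 kcal/mol around the electronic barrier plus 14.6 kcal/mol took in at least four in five of these steps: keep it for a further step. Here: 5.6 kcal/mol plus 14.6 kcal/mol makes 20.2 kcal/mol, against 19.8 kcal/mol computed: 0.4 kcal/mol apart, inside the margin.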